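What is the barrier of the step `N#Cc1ccc([C:7]([C:1]2=[C:3]([CH3:2])CCC2)=[O:4])cc1>>N#Cc1ccc(/[C:7](=[C:1]2\CCC[C:3]2=[CH2:2])[OH:4])cc1`, and how does its value depend on the kind of energy and the level of theory?

In the reactant `[CH3:2][C:3]1=[C:1]([C:7](=[O:4])c2ccc(C#N)cc2)CCC1`, C7 carries the carbonyl oxygen O4 and a benzene ring with a cyano group para to C7. C7 is also joined to C1 of a five-membered ring. C1 is double-bonded to C3, and C3 carries the methyl carbon C2, which bears H2. As drawn, the H2-C2 bond breaks and the H2-O4 bond forms. In the product `[CH2:2]=[C:3]1CCC/[C:1]1=[C:7](/[OH:4])c1ccc(C#N)cc1`, C2-C3 and C1-C7 are double bonds, while C3-C1 and C7-O4 are single bonds.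

As drawn, from left to right, this step is a [1,5] sigmatropic shift of hydrogen from a methyl group, cis to the carbonyl group, to the oxygen of an enone or enal, giving a dienol.

The forecaster mistakenly reasoned that the methyl carbon-hydrogen bond was strong and unactivated, when in fact that bond is allylic and so activated. It thought the hydrogen had to travel between a carbon and an oxygen lying far apart in the reactant. It expected the cyano group to leave the oxygen somewhat less basic, and that should slightly raise the barrier. The forecaster argued that the ring should hold the enone near planar and offset that effect. The forecaster reasoned that the product would trade the carbonyl double bond and a carbon-hydrogen bond for a carbon-carbon double bond and an oxygen-hydrogen bond. It expected the extended conjugation of the dienol to be set against the cost of the exocyclic double bond and of the lost aryl ketone. It concluded that the step would be uphill.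

Unless something else is named, barriers are counted from the reactant at its lowest located minimum and given in electronic energy, in the gas phase, at ωB97M-V/def2-TZVP//B3LYP-D3(BJ)/def2-SVP. The calculation gives a 30.6 kcal/mol barrier in electronic energy above the reactant at its lowest located minimum at ωB97M-V/def2-TZVP//B3LYP-D3(BJ)/def2-SVP in the gas phase. The blind forecast of 33.0 kcal/mol for the barrier in electronic energy above the reactant at its lowest located minimum at ωB97M-V/def2-TZVP//B3LYP-D3(BJ)/def2-SVP in the gas phase proved 2.4 kcal/mol too high.

Now the kinds of energy. Zero-point energy comes first, with a 27.9 kcal/mol barrier in electronic energy with zero-point energy above the reactant at its lowest located minimum at ωB97M-V/def2-TZVP//B3LYP-D3(BJ)/def2-SVP in the gas phase. Enthalpy comes next, with a 27.1 kcal/mol barrier in enthalpy above the reactant at its lowest located minimum at ωB97M-V/def2-TZVP//B3LYP-D3(BJ)/def2-SVP in the gas phase. The harmonic treatment then brings a 29.0 kcal/mol barrier in free energy (harmonic, 1 atm) above the reactant at its lowest located minimum at ωB97M-V/def2-TZVP//B3LYP-D3(BJ)/def2-SVP in the gas phase.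

The treatment of low modes after Grimme gives each vibration an entropy between that of a harmonic oscillator and that of a free rotor, closer to the rotor the softer the vibration, while zero-point energy and enthalpy stay harmonic. This treatment brings a 28.7 kcal/mol barrier in free energy (low modes after Grimme, 1 atm) above the reactant at its lowest located minimum at ωB97M-V/def2-TZVP//B3LYP-D3(BJ)/def2-SVP in the gas phase.

The standard state is the remaining choice. The harmonic treatment has a 29.0 kcal/mol barrier in free energy (harmonic, 1 M) above the reactant at its lowest located minimum at ωB97M-V/def2-TZVP//B3LYP-D3(BJ)/def2-SVP in the gas phase, and the treatment of low modes has a 28.7 kcal/mol barrier in free energy (low modes after Grimme, 1 M) above the reactant at its lowest located minimum at ωB97M-V/def2-TZVP//B3LYP-D3(BJ)/def2-SVP in the gas phase.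

The level of theory is the other choice. Keeping the structures of the saddle point and of the minima on both sides as B3LYP-D3(BJ)/def2-SVP gave them, the barrier in electronic energy above the reactant at its lowest located minimum in the gas phase is 26.8 kcal/mol at B3LYP-D3(BJ)/def2-SVP, 30.3 kcal/mol at B3LYP/6-31G(d), 30.3 kcal/mol at M06-2X/6-311+G(d,p), 30.9 kcal/mol at ωB97X-D/def2-TZVP and 30.6 kcal/mol at ωB97M-V/def2-TZVP. With B3LYP-D3(BJ)/def2-SVP as the reference, B3LYP/6-31G(d)//B3LYP-D3(BJ)/def2-SVP gives a barrier, counted from the reactant at its lowest located minimum, that is 3.5 kcal/mol higher, in electronic energy in the gas phase. With B3LYP-D3(BJ)/def2-SVP as the reference, M06-2X/6-311+G(d,p)//B3LYP-D3(BJ)/def2-SVP gives a barrier, counted from the reactant at its lowest located minimum, that is 3.5 kcal/mol higher, in electronic energy in the gas phase. With B3LYP-D3(BJ)/def2-SVP as the reference, ωB97X-D/def2-TZVP//B3LYP-D3(BJ)/def2-SVP gives a barrier, counted from the reactant at its lowest located minimum, that is 4.1 kcal/mol higher, in electronic energy in the gas phase.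

Where does the step lead? The path shows a 10.6 kcal/mol reaction energy in electronic energy between the minima at the two ends of the path at B3LYP-D3(BJ)/def2-SVP in the gas phase. The same minima have an 11.2 kcal/mol reaction energy in electronic energy between the minima at the two ends of the path at ωB97M-V/def2-TZVP//B3LYP-D3(BJ)/def2-SVP in the gas phase. The step also has an 11.5 kcal/mol reaction energy in electronic energy between the reactant and the product, each at its lowest located minimum at ωB97M-V/def2-TZVP//B3LYP-D3(BJ)/def2-SVP in the gas phase. The blind forecast of 10.0 kcal/mol for the reaction energy in electronic energy between the reactant and the product, each at its lowest located minimum at ωB97M-V/def2-TZVP//B3LYP-D3(BJ)/def2-SVP in the gas phase proved 1.5 kcal/mol too low, which counts as a hit.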